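Bonds in play in `C[N:9]([SiH3:3])[C:7](OCC#N)=[O:1]>>C/[N:9]=[C:7](\OCC#N)[O:1][SiH3:3]`: Si3-O1 has to form and Si3-N9 has to break. Two more bonds change order in the drawing: N9-C7 rises to a double bond and C7-O1 drops to a single bond. On the left, Si3 is bonded to N9 and O1 is the carbonyl oxygen on C7. On the right, Si3 is bonded to O1 and N9 is doubly bonded to C7. The methyl group on N9 and the cyanomethoxy group on C7 stay in place on both sides. As drawn, from left to right, this step is a 1,3-shift of a silyl group from nitrogen to oxygen.

Where the geometries come from, for later me: the saddle point and the minima on both sides were optimised at B3LYP-D3(BJ)/def2-SVP, and every other level below is a single point on those structures. What I want from this step: how high is the barrier, what is the reaction energy, and how far do these numbers differ from one level to the next? Which way does each shift go, and by how much?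

Convention before any numbers: what follows is electronic energy at B3LYP-D3(BJ)/def2-SVP in the gas phase wherever nothing else is named, with each barrier counted from the reactant at its lowest located minimum. The calculation gives a 22.1 kcal/mol barrier in electronic energy above the reactant at its lowest located minimum at B3LYP-D3(BJ)/def2-SVP in the gas phase. The step as a whole carries a reaction energy of 13.5 kcal/mol in electronic energy between the separate, relaxed molecules of the two sides at B3LYP-D3(BJ)/def2-SVP in the gas phase.

Now the basis set, with the rest of the level left alone. The single points on the optimised structures give a 20.7 kcal/mol barrier in electronic energy above the reactant at its lowest located minimum at B3LYP-D3(BJ)/6-31G(d)//B3LYP-D3(BJ)/def2-SVP in the gas phase. For the whole step they give a reaction energy of 12.2 kcal/mol in electronic energy between the separate, relaxed molecules of the two sides at B3LYP-D3(BJ)/6-31G(d)//B3LYP-D3(BJ)/def2-SVP in the gas phase. Going from B3LYP-D3(BJ)/def2-SVP to B3LYP-D3(BJ)/6-31G(d)//B3LYP-D3(BJ)/def2-SVP, in electronic energy in the gas phase, lowers the barrier, counted from the reactant at its lowest located minimum, by 1.4 kcal/mol.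

Then the functional, with the basis set left alone. A second set of single points shows a 21.9 kcal/mol barrier in electronic energy above the reactant at its lowest located minimum at ωB97X-D/def2-SVP//B3LYP-D3(BJ)/def2-SVP in the gas phase. The step as a whole comes out with a reaction energy of 14.9 kcal/mol in electronic energy between the separate, relaxed molecules of the two sides at ωB97X-D/def2-SVP//B3LYP-D3(BJ)/def2-SVP in the gas phase. Going from B3LYP-D3(BJ)/def2-SVP to ωB97X-D/def2-SVP//B3LYP-D3(BJ)/def2-SVP, in electronic energy in the gas phase, moves the barrier, counted from the reactant at its lowest located minimum, by 0.1 kcal/mol, which counts as about the same.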